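Methyl member: `Fc1ccc([C:2]#[N+:6][O-:1])cc1.C[C:3]#[CH:8]>>C[c:3]1[o:1][n:6][c:2](-c2ccc(F)cc2)[cH:8]1`

Trifluoromethyl member: `Fc1ccc([C:2]#[N+:6][O-:1])cc1.FC(F)(F)[C:3]#[CH:8]>>Fc1ccc(-[c:2]2[n:6][o:1][c:3](C(F)(F)F)[cH:8]2)cc1`

The two reactions shown share their class: either one, taken from left to right as drawn, is a 1,3-dipolar cycloaddition of a nitrile oxide to an alkyne.

One change separates the two: the methyl member carries a methyl group where the trifluoromethyl member carries a trifluoromethyl group. Left-hand side, both members: the nitrile oxide `[O-:1][N+:6]#[C:2]c1ccc(F)cc1`, with a fluorophenyl ring on C2, C2 triple-bonded to N6, a formal positive charge on N6 and a formal negative charge on O1. Its partner is the alkyne, `[CH:8]#[C:3]C` in the methyl member and `[CH:8]#[C:3]C(F)(F)F` in the trifluoromethyl member, with C3 triple-bonded to C8 and a hydrogen on C8. Right-hand side: one molecule, `C[c:3]1[cH:8][c:2](-c2ccc(F)cc2)[n:6][o:1]1` for the methyl member and `Fc1ccc(-[c:2]2[cH:8][c:3](C(F)(F)F)[o:1][n:6]2)cc1` for the trifluoromethyl member, with a ring of five atoms running C3, O1, N6, C2, C8. New on the right in both members: C2-C8 and O1-C3, two bonds that the left-hand side does not have. Gone: no connection between atoms disappears, but C2-N6 and C8-C3, triple on the left, are drawn double on the right, and the two formal charges are absent there. Now the changed group. On the left-hand side it sits directly on C3, one of the two alkyne carbons. On the right-hand side it sits directly on C3 again, now a ring carbon bonded to O1 and C8. So in both members the group is attached to an atom whose bonds change, and C8 and O1 are the neighbours of that atom on the right.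

The four numbers rest on the structures optimised at B3LYP-D3(BJ)/def2-SVP; for both members the reaction energy is taken between the separate, relaxed molecules of the two sides, right-hand side less left-hand side; which member has the lower, that is the more negative, reaction energy is said only for differences above 1.0 kcal/mol; the reaction energies compared are electronic ones, for the gas phase.

At B3LYP-D3(BJ)/def2-SVP, -82.0 kcal/mol is computed as the reaction energy of the methyl member, -83.4 kcal/mol as that of the trifluoromethyl member; the difference comes to 1.4 kcal/mol, and the lower value belongs to the trifluoromethyl member.

At ωB97M-V/def2-TZVP the methyl member shows a reaction energy of -85.7 kcal/mol, the trifluoromethyl member one of -86.7 kcal/mol, 1.0 kcal/mol from each other: no lower member is named.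

Run the trifluoromethyl member's reaction forwards and the methyl member's backwards, on paper: the energy of that exchange is the trifluoromethyl member's reaction energy less the methyl member's.

Putting ωB97M-V/def2-TZVP in place of B3LYP-D3(BJ)/def2-SVP shifts the methyl member's reaction energy by -3.7 kcal/mol and the trifluoromethyl member's by -3.3 kcal/mol; the difference reads -1.4 kcal/mol at B3LYP-D3(BJ)/def2-SVP and -1.0 kcal/mol at ωB97M-V/def2-TZVP and so changes by 0.4 kcal/mol.

The count for this class covers 101 pairs built from 82 reactions: 0.5 kcal/mol is the median size of a difference's change, 3.1 kcal/mol that of a reaction energy's shift; in eight pairs out of ten the change is 1.1 kcal/mol or less; a lower member can be named at B3LYP-D3(BJ)/def2-SVP in 61 pairs: at ωB97M-V/def2-TZVP the same member is lower in 51, the other in none, and the call is too close in 10; this pair is part of that count.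

Looking ahead to the next pair of this class, the difference at B3LYP-D3(BJ)/def2-SVP is kept as the estimate at ωB97M-V/def2-TZVP, with 1.1 kcal/mol either way covering eight cases out of ten; the ranking is kept in 51 of 61 ranked pairs; single reaction energies are shifted at least twice as much, 3.1 kcal/mol against 0.5 kcal/mol in the median; what is measured is the change of level, not the error of either level.

The rule, applied to this pair, misses by 0.4 kcal/mol, within the 1.1 kcal/mol allowed; the trifluoromethyl member lies lower at B3LYP-D3(BJ)/def2-SVP, while at ωB97M-V/def2-TZVP no lower member can be named.

How often such an estimate holds was counted on some computed cases of the class; for further cases it may hold less often.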